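`COc1cccc([S@@:8](=O)[O:5][CH2:3][CH:1]=[CH2:7])c1>>COc1cccc([S:8](=O)([CH2:7][CH:1]=[CH2:3])=[O:5])c1`

`COC(=O)c1ccc([S@@:8](=O)[O:5][CH2:3][CH:1]=[CH2:7])cc1>>COC(=O)c1ccc([S:8](=O)([CH2:7][CH:1]=[CH2:3])=[O:5])cc1`

The two reactions drawn here belong to one class: read from left to right, each is a [2,3] rearrangement of an allyl sulfinate to an allyl sulfone.

The single change between the two structures is the group on S8: the 3-methoxyphenyl member has a 3-methoxyphenyl ring there, the 4-(methoxycarbonyl)phenyl member a 4-(methoxycarbonyl)phenyl ring. Everything else in the two drawings is identical. Keep in mind where this group sits: one ring carbon is bonded directly to S8, an atom that gains a bond. The methoxy group of the 3-methoxyphenyl member stands meta to that ring carbon, and the ester group of the 4-(methoxycarbonyl)phenyl member stands para to it.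

Each reactant is an allyl sulfinate. S8 carries the ring, an unlabelled doubly bonded oxygen and O5. O5 holds the allyl chain: C3 is its methylene, C1 the middle carbon and C7 the terminal methylene, with the double bond between C1 and C7.

Same bond changes in both reactions: C7-S8 forms and C3-O5 breaks. In the same step, C7-C1 drops to a single bond, C1-C3 rises to a double bond and O5-S8 rises to a double bond. At the transition state the reacting atoms S8, O5, C3, C1 and C7 form a ring of five atoms.

Each product is an allyl sulfone: S8 bears the ring, O5, the unlabelled oxygen and the chain through C7, with the double bond now between C1 and C3.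

No structure is optimised anew for either level: the geometries are those of B3LYP-D3(BJ)/def2-SVP; for either member a barrier is the height above the reactant at its lowest located minimum; all barriers here are electronic energies in the gas phase; which barrier is the lower is said only for gaps over 1.0 kcal/mol.

At B3LYP-D3(BJ)/def2-SVP one finds a barrier of 33.6 kcal/mol for the 3-methoxyphenyl member and of 35.0 kcal/mol for the 4-(methoxycarbonyl)phenyl member; between the two lies a gap of 1.4 kcal/mol, the 3-methoxyphenyl member being the lower.

The 3-methoxyphenyl member comes to a barrier of 34.9 kcal/mol at ωB97M-V/def2-TZVP, the 4-(methoxycarbonyl)phenyl member to one of 36.2 kcal/mol; between the two lies a gap of 1.3 kcal/mol, the 3-methoxyphenyl member being the lower.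

The barriers move by +1.3 kcal/mol for the 3-methoxyphenyl member and by +1.2 kcal/mol for the 4-(methoxycarbonyl)phenyl member between B3LYP-D3(BJ)/def2-SVP and ωB97M-V/def2-TZVP; with its sign, as the 4-(methoxycarbonyl)phenyl member's barrier less the 3-methoxyphenyl member's, the gap reads +1.4 kcal/mol and then +1.3 kcal/mol: a move of 0.1 kcal/mol.

For the 69 pairs counted in this class, which 54 reactions make up, the sizes of the moves have these medians: 1.2 kcal/mol for a barrier, 0.5 kcal/mol for a gap; for eight of ten gaps the move is 0.9 kcal/mol or less; taken over the 43 pairs whose gap is called at B3LYP-D3(BJ)/def2-SVP: the same order at ωB97M-V/def2-TZVP in 36, the other order in none, too close to call in 7; the class's count takes in this pair too.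

When a further pair of the class is taken up, what the gap is at B3LYP-D3(BJ)/def2-SVP serves as the estimate at ωB97M-V/def2-TZVP, and eight of ten stay within 0.9 kcal/mol of that; the barriers themselves move at least twice as far: 1.2 kcal/mol in the median against 0.5 kcal/mol; these numbers are on the change of level alone, not on how true either level is.

For this pair the gap's move is 0.1 kcal/mol: within the 0.9 kcal/mol that covers eight cases of ten; the order of the two holds, with the 3-methoxyphenyl member the lower at B3LYP-D3(BJ)/def2-SVP as at ωB97M-V/def2-TZVP.

How often such an estimate holds was counted on some computed cases of the class; for further cases it may hold less often.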